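What has to happen to the bonds in `C=[CH:1][CH2:3]/[CH:5]=[N:8]/C>>C=[CH:1][N:8](C)[CH:5]=[CH2:3]`, and how far does the barrier of this step depend on the way it is computed?

In this step C1-N8 has to be made and C3-C1 has to be broken. The steps of its class are taken from two public data sets and computed anew: those in which the same pattern of bonds between the same elements forms, breaks and changes in order.

Let us read the reactant slowly, from its left end. A terminal methylene carbon is double-bonded to C1, and C1 carries one hydrogen: that pair of carbons is a vinyl group. C1 is joined by a single bond to C3, a methylene carbon with two hydrogens. C3 is joined by a single bond to C5, which carries one hydrogen and a double bond to N8. N8 carries a methyl group and no hydrogen. So the reactant is an open-chain imine with a vinyl group on C3, and it has no ring as drawn. C1 and N8 are linked through the chain of C3 and C5, with no bond between them.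

Now for the changes. The vinyl group moves from C3 to N8: C3-C1 breaks and C1-N8 forms. C1 keeps its hydrogen and its double bond to the terminal carbon. C3-C5 rises to a double bond, and C5-N8 drops to a single bond. No hydrogen changes its atom. The product is a tertiary amine: N8 now bears C1, C5 and its methyl group, and the new vinyl group is C5 with C3 as its methylene end. At the saddle point the reacting atoms C1, C3, C5 and N8 form a ring of four atoms.

Barriers from the minimum at the reactant end of the path, in electronic energy, in the gas phase, on geometries optimised at B3LYP-D3(BJ)/def2-SVP. From B3LYP/def2-SVP to B3LYP-D3(BJ)/def2-SVP this step's barrier goes from 71.2 kcal/mol to 70.3 kcal/mol: by -0.9 kcal/mol. Eight of ten of the 282 steps of its class computed alike show a move between -0.8 kcal/mol and +0.5 kcal/mol, with a median of -0.1 kcal/mol: this step lies under the lower end of that span. The class's median move, -0.1 kcal/mol, is small: what counts on a next step of this class computed alike is the allowance: the barrier at B3LYP/def2-SVP with the median added came within 0.7 kcal/mol of the barrier at B3LYP-D3(BJ)/def2-SVP in eight of ten or more of these steps. On this step itself 71.2 kcal/mol with the median added gives 71.1 kcal/mol, 0.8 kcal/mol from the 70.3 kcal/mol at B3LYP-D3(BJ)/def2-SVP: outside that allowance; taken as it is, the barrier at B3LYP/def2-SVP misses that at B3LYP-D3(BJ)/def2-SVP by 0.9 kcal/mol; this step is one of the 282 steps counted.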